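`C/[N+:4]([CH2-:9])=[CH:1]\c1ccccc1.C1[CH:8]=[CH:2]1`

Both reactions use the same alkene, the three-membered ring `[CH:2]1=[CH:8]C1`, and the same kind of partner: a chain of three reacting atoms, C9, N4 and C1, with a methyl group on N4 and a formal negative charge on the methylene end C9. In both, C1-C8 forms and C9-C2 forms, a new ring of five atoms is closed onto the small ring, and the approach is exo. The phenyl member reads `C/[N+:4]([CH2-:9])=[CH:1]\c1ccccc1.C1[CH:8]=[CH:2]1>>C[N:4]1[CH2:9][C@@H:2]2C[C@@H:8]2[C@H:1]1c1ccccc1`.

What is changed is the group on C1. In the phenyl member the partner is `[CH2-:9]/[N+:4](C)=[CH:1]/c1ccccc1`, in the cyano member it is `[CH2-:9]/[N+:4](C)=[CH:1]/C#N`. The group stands directly on an atom that takes up a new bond, and C9 at the other end of the chain keeps its two hydrogens in both cases. What does the swap do to the barrier? Does the bond at the substituted carbon respond, or the one at the distant end, or both? Where does each reaction end up in energy?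

A word on conventions before any energy: what follows is electronic energy at ωB97M-V/def2-TZVP on geometries from B3LYP-D3(BJ)/def2-SVP in the gas phase wherever nothing else is named, with each barrier counted from the separated molecules. For the swap itself, from the phenyl member to the cyano member the barrier in electronic energy above the separated molecules at ωB97M-V/def2-TZVP//B3LYP-D3(BJ)/def2-SVP in the gas phase goes up by 1.6 kcal/mol, from -5.2 kcal/mol to -3.6 kcal/mol.

Now the two saddle points, bond by bond. The group stands on C1. The bond to ask about here is C1-C8, and the optimised structures show that C1-C8 at the transition state of the cyano member, 2.60 Å, is shorter than that bond at the transition state of the phenyl member, 2.65 Å. At the unsubstituted end, C9-C2 at the transition state of the cyano member, 2.58 Å, is shorter than that bond at the transition state of the phenyl member, 2.66 Å.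

How evenly do the two new bonds develop within each member? For this, bond orders are Wiberg bond orders in the IAO basis, at B3LYP-D3(BJ)/def2-SVP. In the calculation C9-C2 and C1-C8 are about equally far along at the transition state of the phenyl member, and C9-C2 and C1-C8 are about equally far along at the transition state of the cyano member. Set side by side, the two members are about the same in the share of its change in bond order that C1-C8 has made and the share of its change in bond order that C9-C2 has made, all at the transition state. As for the place of the saddle point along the way, the transition state is early in both members.

The products are `CN1C[C@@H]2C[C@@H]2[C@H]1c1ccccc1` and `CN1C[C@@H]2C[C@@H]2[C@H]1C#N`, both with the small ring kept and fused to the new one. As to where each step ends, the reaction energy in electronic energy between the separate, relaxed molecules of the two sides at ωB97M-V/def2-TZVP//B3LYP-D3(BJ)/def2-SVP in the gas phase for the phenyl member, -100.1 kcal/mol, is lower than that for the cyano member, -88.4 kcal/mol.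

The geometries come with energies of their own, and there the barrier in electronic energy above the separated molecules at B3LYP-D3(BJ)/def2-SVP in the gas phase for the cyano member, -5.7 kcal/mol, is higher than that for the phenyl member, -6.8 kcal/mol.

Which C9-C2 distance at the saddle point goes with which barrier?

In this pair the lower barrier in electronic energy above the separated molecules at ωB97M-V/def2-TZVP//B3LYP-D3(BJ)/def2-SVP in the gas phase goes with the longer C9-C2 distance at the transition state.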